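What happens to the bonds when this ring gives up its sulfur dioxide, and how far along are they at the top of the path?

Let us begin with what the forecaster could see, and what it could not. It had the structures, the bonds that change, the level and the medium; it had none of the computed numbers. Here is the step as it stood in front of it: `COc1ccccc1[C:5]1=[C:3](C)[CH2:7][S@@:8](=O)[O:1][CH2:2]1>>COc1ccccc1[C:5]([C:3](C)=[CH2:7])=[CH2:2].O=[S:8]=[O:1]`. The step drawn here, read from left to right, is a retro-hetero-Diels-Alder loss of sulfur dioxide from a sultine to a diene.

Read the drawing along with me. The ring has six atoms: C5, C3, C7, S8, O1 and C2. C5 carries the aryl ring with its ortho methoxy group, and C3 carries a methyl group. C5 and C3 share the ring double bond, and sulfur bears a second oxygen outside the ring. On the way to the products, C7-S8 breaks and C2-O1 breaks. C3-C5 drops to a single bond, while C7-C3 and C5-C2 each rise to a double bond. O1-S8 gains double-bond character as sulfur dioxide leaves.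

With only that in view, the forecaster reasoned that the two cleavages would be unequal. It expected the departing sulfur dioxide to pull the carbon-sulfur bond well beyond a normal single-bond length. It expected C2-O1 to be stretched and still clearly interacting at the transition state. The forecaster judged the sultine to be more stable than the separated fragments. That should make the step uphill in electronic energy, and the transition state should then resemble the products. The forecaster concluded that the transition state would be late. The aryl group on C5 and the methyl group on C3 were expected to stabilize the forming diene. That should lower the barrier somewhat. It guessed a figure for the barrier and a length for each of the two bonds.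

Now to the calculation, one item at a time. The path runs in one stage, and along the path C2-O1 and C7-S8 change together. The calculated ring has a C7-S8 distance of 1.90 Å at the reactant end of the path and a C2-O1 distance of 1.44 Å. Now let us climb to the top of the path. That point carries a single imaginary frequency of 376i cm-1. The optimised structure there has a C7-S8 distance of 2.29 Å at the transition state. The forecast of 2.55 Å for C7-S8 was 0.26 Å too long. The same structure has a C2-O1 distance of 1.97 Å. The forecast of 2.05 Å for C2-O1 was 0.08 Å too long, which counts as a hit. In the motion across the top, of the stretching of the two breaking bonds in the imaginary mode, C2-O1 makes up 76%.

Next comes the bonding. The bond orders are of Wiberg's kind, in the IAO basis and the charges are IAO charges, at B3LYP-D3(BJ)/def2-SVP. The bond order of C7-S8 at the transition state, 0.42, and that of C2-O1, 0.40, are about the same. The carbon chain shows a bond order of 1.38 for C7-C3 at the transition state, a bond order of 1.39 for C5-C2 and a bond order of 1.36 for C3-C5. Between sulfur and the ring oxygen there is a bond order of 1.10 for O1-S8. Look at the two ends of the breaking carbon-oxygen bond as well. O1 shows a charge of -0.56 e on O1 at the reactant end of the path and then a charge of -0.68 e on O1 at the transition state. C2 shows a charge of -0.06 e on C2 at the reactant end of the path and then a charge of -0.12 e on C2 at the transition state.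

How far have the bonds come? C7-S8 stands at 51% of its change in bond order, and C2-O1 stands at 57% of its change in bond order. On average the two breaking bonds stand at 54% of their change in bond order, alongside a synchronicity of 0.95 at the transition state. In bond order, then, the two cleavages are more nearly equal than the forecaster expected, with C2-O1 rather than C7-S8 slightly ahead. As for where the transition state sits on the path, the blind forecast that the transition state would be late does not hold: the transition state is central.

The energy is the remaining item. What follows is electronic energy at ωB97M-V/def2-TZVP on geometries from B3LYP-D3(BJ)/def2-SVP in the gas phase wherever nothing else is named, with each barrier counted from the minimum at the reactant end of the path. This step's numbers are for its exo transition state, which lies above the endo one. The step as a whole has a reaction energy in electronic energy between the minima at the two ends of the path at ωB97M-V/def2-TZVP//B3LYP-D3(BJ)/def2-SVP in the gas phase that comes to 4.3 kcal/mol. The climb itself comes out as a 24.1 kcal/mol barrier in electronic energy above the minimum at the reactant end of the path at ωB97M-V/def2-TZVP//B3LYP-D3(BJ)/def2-SVP in the gas phase. The blind forecast of 22.0 kcal/mol for the barrier in electronic energy above the minimum at the reactant end of the path at ωB97M-V/def2-TZVP//B3LYP-D3(BJ)/def2-SVP in the gas phase was 2.1 kcal/mol too low.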